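The same two starting structures, the dipole `FC(F)[C:1]#[N+:7][S-:4]` and the ketone `C1CC[C:3](=[O:6])C1`, can add in two ways, and the ways differ in which end of the dipole takes which atom of the carbonyl group. The dipole is a chain of three atoms, C1, N7 and S4, with a difluoromethyl group on C1, a formal plus charge on N7 and a formal minus charge on S4. The ketone has a ring of five carbon atoms. Its carbonyl group offers C3 and O6, joined by a double bond.

One way pairs the ketone carbon C3 with the dipole carbon C1, and O6 with S4: `FC(F)[C:1]#[N+:7][S-:4].C1CC[C:3](=[O:6])C1>>FC(F)[C:1]1=[N:7][S:4][O:6][C:3]12CCCC2`. The carbon to dipole carbon path: this way round is one of two ways in which these two partners could add; calculation alone does not settle which way such partners take in an experiment. Two bonds form on this path, C1-C3 and S4-O6. In the product, C3 carries C1, O6 and its two ring carbons, and S4 is bonded to N7 and O6.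

The other way, the carbon to dipole sulfur path, crosses the pairing: `FC(F)[C:1]#[N+:7][S-:4].C1CC[C:3](=[O:6])C1>>FC(F)[C:1]1=[N:7][S:4][C:3]2(CCCC2)[O:6]1`. Here C1-O6 and S4-C3 form. In this product, S4 is bonded to N7 and C3, and O6 bridges C1 and C3.

Both ways have a good deal in common. Each makes two new bonds in one reaction as drawn, and each product holds a second ring of five atoms, joined to the old ring at one shared carbon. On both paths C1-N7 is drawn triple in the dipole and double in the product, and the carbonyl bond between C3 and O6 drops to a single bond. What stays open is this: how far have the new bonds come at each transition state, how high is each barrier from the common zero, and which path does the calculation favour?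

Take the pairing of C1 with C3. The optimised saddle point of this path shows lengths of 2.00 Å for C1-C3 and 2.44 Å for S4-O6 at the transition state of the carbon to dipole carbon path. Lengths alone compare poorly between bonds to different atoms, and a second measure helps here: the bond orders are of Wiberg's kind, in the IAO basis, at B3LYP-D3(BJ)/def2-SVP. On that measure, C1-C3 has made 44% of its change in bond order at the transition state of the carbon to dipole carbon path, and S4-O6 has made 31% of its change in bond order.

Now the crossed pairing, with O6 going to C1 and C3 going to S4. Its saddle point has lengths of 1.86 Å for C1-O6 and 2.73 Å for S4-C3 at the transition state of the carbon to dipole sulfur path. In terms of bond order, C1-O6 has made 35% of its change in bond order, and S4-C3 has made 32% of its change in bond order.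

With both structures in view, how high do the two barriers stand? Read every energy as electronic energy at ωB97M-V/def2-TZVP on geometries from B3LYP-D3(BJ)/def2-SVP in the gas phase unless the sentence names something else, and every barrier as measured from the separated molecules. Setting the two paths side by side, going from the carbon to dipole sulfur path to the carbon to dipole carbon path raises the barrier in electronic energy above the separated molecules at ωB97M-V/def2-TZVP//B3LYP-D3(BJ)/def2-SVP in the gas phase by 14.7 kcal/mol, from 6.4 kcal/mol to 21.1 kcal/mol. The carbon to dipole sulfur path is favoured over the carbon to dipole carbon path, of the paths computed.

What about the products, counted from the separate starting molecules? The reaction energy in electronic energy between the separate, relaxed molecules of the two sides at ωB97M-V/def2-TZVP//B3LYP-D3(BJ)/def2-SVP in the gas phase on the carbon to dipole carbon path, -31.4 kcal/mol, is higher than that on the carbon to dipole sulfur path, -43.7 kcal/mol.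

Back at the saddle points, how do the two new bonds of the crossed pairing stand relative to each other? C1-O6 and S4-C3 are about equally far along at the transition state of the carbon to dipole sulfur path.

And where does each transition state lie on the way from the starting molecules to the product? The transition state is early in both paths.

One question remains: how do the barriers read at the level used for the geometries? There, the barrier in electronic energy above the separated molecules at B3LYP-D3(BJ)/def2-SVP in the gas phase on the carbon to dipole carbon path, 16.8 kcal/mol, is higher than that on the carbon to dipole sulfur path, 3.5 kcal/mol.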